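In `O=C[C:4](C[CH2:2][C:1](=O)[OH:6])=[O:3]>>O=C[C:4]1([OH:3])C[CH2:2]1.O=[C:1]=[O:6]`, C2-C4 and O3-H6 have to be made and C2-C1 and O6-H6 broken: how far does the barrier of such a step depend on the kind of calculation?

This step is classed by the bonds that change in it: a carbon-carbon bond forms, a hydrogen-oxygen bond forms, a carbon-carbon bond breaks, a hydrogen-oxygen bond breaks, a carbon-oxygen single bond becomes a double bond and a carbon-oxygen double bond becomes a single bond; the other members are steps that start from one molecule, taken from two public data sets and computed anew, that share this pattern. Membership goes by the changing bonds and by which of them share an atom, not by what else the molecule bears; the largest member has 10 non-hydrogen atoms.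

Let us read the reactant along its chain of five carbons. At one end stands a formyl group, bonded to C4, the ketone carbon, which carries O3. From C4 the chain runs through a methylene carbon to C2, a second methylene carbon, and C2 is bonded to C1, the carbon of the carboxylic acid group at the other end. C1 holds a carbonyl oxygen and O6, and O6 bears H6. Besides its two chain neighbours, C2 carries two hydrogens. In the step, H6 goes from O6 to O3, and C2 goes from C1 to C4. C4-O3 drops to a single bond and C1-O6 rises to a double bond. At the transition state, the reacting atoms C1, C2, C4, O3, H6 and O6 form a ring of six atoms. New in `O=C[C:4]1([OH:3])C[CH2:2]1` is a three-membered ring of C4, C2 and the methylene carbon between them, and C4 now bears a hydroxyl group beside the formyl group. C1 departs with O6 and its carbonyl oxygen as carbon dioxide, `O=C=O`.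

Counted from the minimum at the reactant end of the path: electronic energies, gas phase, geometries from B3LYP-D3(BJ)/def2-SVP throughout. This step's barrier is 53.0 kcal/mol at B3LYP/def2-SVP and 51.9 kcal/mol at B3LYP-D3(BJ)/def2-SVP: it moves by -1.1 kcal/mol. Of its class 178 steps are computed alike: for them that move has a median of -0.9 kcal/mol, and eight of ten lie between -1.9 kcal/mol and 0.0 kcal/mol: this step lies inside that span. Here the allowance outweighs the class's median move, -0.9 kcal/mol; for a next step computed alike expect the barrier at B3LYP-D3(BJ)/def2-SVP within 1.0 kcal/mol of its barrier at B3LYP/def2-SVP plus the class's median: it held in eight of ten or more of these steps. With nothing added this step's barriers at B3LYP/def2-SVP and at B3LYP-D3(BJ)/def2-SVP lie 1.1 kcal/mol apart; the class's median added gives a sum of 52.1 kcal/mol, 0.2 kcal/mol away: within the allowance. The 178 steps counted include this step.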